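In `N#C[C:5]1(C#N)[CH2:6][N:8]1c1ccco1>>N#C[C-:5](C#N)[N+:8](c1ccco1)=[CH2:6]`, C5 on the left carries two cyano groups, C6 is a plain methylene, and N8 carries a furan ring. C5, C6 and N8 make up a three-membered ring on the left. On the right that ring is gone: C5-C6 breaks and N8-C6 rises to a double bond. C5 then bears a formal minus charge and N8 a formal plus charge, and the two cyano groups and the furan ring stay on the atoms that held them.

As drawn, from left to right, this step is a ring opening of an aziridine to an azomethine ylide.

A chemist planning around this step has three plain questions. How high is the barrier? What is the reaction energy? How far do these numbers differ from one level to another? The saddle point and the minima on both sides were optimised at B3LYP-D3(BJ)/def2-SVP, and every other level here is a single point on those geometries. Energies are given in electronic energy at B3LYP-D3(BJ)/def2-SVP in the gas phase, unless something else is named, and a barrier is counted from the reactant at its lowest located minimum.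

Opening the ring costs a barrier of 26.7 kcal/mol in electronic energy above the reactant at its lowest located minimum at B3LYP-D3(BJ)/def2-SVP in the gas phase. Between the two sides of the step, the calculation finds a reaction energy of 0.7 kcal/mol in electronic energy between the separate, relaxed molecules of the two sides at B3LYP-D3(BJ)/def2-SVP in the gas phase. Every shift below starts from these structures and this pair of numbers.

Now take B3LYP/6-31G(d). The step here has a barrier of 28.1 kcal/mol in electronic energy above the reactant at its lowest located minimum at B3LYP/6-31G(d)//B3LYP-D3(BJ)/def2-SVP in the gas phase. Its two sides come out with a reaction energy of 3.3 kcal/mol in electronic energy between the separate, relaxed molecules of the two sides at B3LYP/6-31G(d)//B3LYP-D3(BJ)/def2-SVP in the gas phase. Going from B3LYP-D3(BJ)/def2-SVP to B3LYP/6-31G(d)//B3LYP-D3(BJ)/def2-SVP, in electronic energy in the gas phase, raises the barrier, counted from the reactant at its lowest located minimum, by 1.4 kcal/mol.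

The next single point is B3LYP-D3(BJ)/6-31G(d). On the same structures, the ring opening has a barrier of 28.3 kcal/mol in electronic energy above the reactant at its lowest located minimum at B3LYP-D3(BJ)/6-31G(d)//B3LYP-D3(BJ)/def2-SVP in the gas phase. For the two sides, the single points yield a reaction energy of 2.4 kcal/mol in electronic energy between the separate, relaxed molecules of the two sides at B3LYP-D3(BJ)/6-31G(d)//B3LYP-D3(BJ)/def2-SVP in the gas phase. Going from B3LYP-D3(BJ)/def2-SVP to B3LYP-D3(BJ)/6-31G(d)//B3LYP-D3(BJ)/def2-SVP, in electronic energy in the gas phase, raises the barrier, counted from the reactant at its lowest located minimum, by 1.7 kcal/mol.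

Now only the basis set changes, to B3LYP-D3(BJ)/def2-TZVP. The step then shows a barrier of 26.8 kcal/mol in electronic energy above the reactant at its lowest located minimum at B3LYP-D3(BJ)/def2-TZVP//B3LYP-D3(BJ)/def2-SVP in the gas phase. Its two sides stand at a reaction energy of 0.4 kcal/mol in electronic energy between the separate, relaxed molecules of the two sides at B3LYP-D3(BJ)/def2-TZVP//B3LYP-D3(BJ)/def2-SVP in the gas phase. Going from B3LYP-D3(BJ)/def2-SVP to B3LYP-D3(BJ)/def2-TZVP//B3LYP-D3(BJ)/def2-SVP, in electronic energy in the gas phase, moves the barrier, counted from the reactant at its lowest located minimum, by 0.2 kcal/mol, which counts as about the same.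

Two levels remain, and M06-2X/6-311+G(d,p) comes next. The ring opening carries a barrier of 34.6 kcal/mol in electronic energy above the reactant at its lowest located minimum at M06-2X/6-311+G(d,p)//B3LYP-D3(BJ)/def2-SVP in the gas phase. Its two sides come to a reaction energy of 9.1 kcal/mol in electronic energy between the separate, relaxed molecules of the two sides at M06-2X/6-311+G(d,p)//B3LYP-D3(BJ)/def2-SVP in the gas phase. Going from B3LYP-D3(BJ)/def2-SVP to M06-2X/6-311+G(d,p)//B3LYP-D3(BJ)/def2-SVP, in electronic energy in the gas phase, raises the barrier, counted from the reactant at its lowest located minimum, by 7.9 kcal/mol.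

The final level is ωB97M-V/def2-TZVP. Breaking C5-C6 there has a barrier of 34.5 kcal/mol in electronic energy above the reactant at its lowest located minimum at ωB97M-V/def2-TZVP//B3LYP-D3(BJ)/def2-SVP in the gas phase. The two sides of the step show a reaction energy of 9.7 kcal/mol in electronic energy between the separate, relaxed molecules of the two sides at ωB97M-V/def2-TZVP//B3LYP-D3(BJ)/def2-SVP in the gas phase. Going from B3LYP-D3(BJ)/def2-SVP to ωB97M-V/def2-TZVP//B3LYP-D3(BJ)/def2-SVP, in electronic energy in the gas phase, raises the barrier, counted from the reactant at its lowest located minimum, by 7.8 kcal/mol.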